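`[CH:3]#[N+:5][CH2-:7].COC(OC)[C:9]#[CH:8]>>COC(OC)[C:9]1=[CH:8][CH:3]=[N:5][CH2:7]1`

`[CH:3]#[N+:5][CH2-:7].COc1cccc([C:9]#[CH:8])c1>>COc1cccc([C:9]2=[CH:8][CH:3]=[N:5][CH2:7]2)c1`

Taken from left to right as drawn, each of the two reactions is a 1,3-dipolar cycloaddition of a nitrile ylide to an alkyne.

One group is swapped between the two reactions, the group on C9: the dimethoxymethyl member carries a dimethoxymethyl group there, the 3-methoxyphenyl member a 3-methoxyphenyl group. On the left-hand side of each reaction stand two molecules: the nitrile ylide, with a carbon-nitrogen triple bond, a plus charge on N5 and a minus charge on C7, and a terminal alkyne, with its hydrogen on C8 and the group on C9. On the right-hand side of each stands one neutral molecule built around a five-membered ring that holds one nitrogen atom. Two new bonds are there that the left-hand side lacks: C3-C8 forms, and C7-C9 forms. The triple bond C8-C9 is a ring double bond on the right, and the carbon-nitrogen triple bond of the ylide is a ring double bond too; the charges on N5 and C7 are gone. The group sits on C9 on both sides, directly on an atom whose bonds change. In the dimethoxymethyl member, the carbon joined to C9 bears two methoxy groups. In the 3-methoxyphenyl member, a benzene ring carbon is joined to C9, and the methoxy group sits further off, at the meta position of that ring.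

Both reaction energies are defined alike: the difference between the separate, relaxed molecules of the two sides, with the left-hand side subtracted; reactants and products keep the structures optimised at B3LYP-D3(BJ)/def2-SVP, at whichever level their energy is computed; lower means more negative or less positive, and a lower member is named only where the two differ by more than 1.0 kcal/mol; what is compared throughout is the electronic reaction energy in the gas phase.

At B3LYP-D3(BJ)/def2-SVP, -96.6 kcal/mol is computed as the reaction energy of the dimethoxymethyl member, -93.6 kcal/mol as that of the 3-methoxyphenyl member; the dimethoxymethyl member's reaction energy is the lower of the two, by 3.0 kcal/mol.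

For the reaction energy at B3LYP-D3(BJ)/def2-TZVP the calculation returns -90.3 kcal/mol for the dimethoxymethyl member and -88.1 kcal/mol for the 3-methoxyphenyl member, so that the dimethoxymethyl member lies 2.2 kcal/mol lower.

On paper, the 3-methoxyphenyl member's reaction forwards and the dimethoxymethyl member's backwards add up to an exchange, whose energy is the 3-methoxyphenyl member's reaction energy less the dimethoxymethyl member's.

On going from B3LYP-D3(BJ)/def2-SVP to B3LYP-D3(BJ)/def2-TZVP the reaction energy of the dimethoxymethyl member shifts by +6.3 kcal/mol, the one of the 3-methoxyphenyl member by +5.5 kcal/mol: the difference goes from +3.0 kcal/mol to +2.2 kcal/mol, a change of 0.8 kcal/mol.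

The count for this class covers 330 pairs built from 305 reactions: the median sizes are 5.7 kcal/mol for the shift of a reaction energy and 0.3 kcal/mol for the change of a difference; in eight pairs out of ten the change stays at 0.6 kcal/mol or less; 193 pairs can be ranked at B3LYP-D3(BJ)/def2-SVP, and at B3LYP-D3(BJ)/def2-TZVP the ranking is unchanged in 174, reversed in none and lost, as too close, in 19; this pair was itself counted for the class.

For a pair of the class that was not counted, the difference at B3LYP-D3(BJ)/def2-SVP serves as the estimate at B3LYP-D3(BJ)/def2-TZVP, to within 0.6 kcal/mol eight times out of ten; of the 193 ranked pairs the ranking survives in 174; for a single reaction energy the median shift is 5.7 kcal/mol: at least twice a difference's 0.3 kcal/mol; the 0.6 kcal/mol reflects how the differences scatter, not how accurate either level is.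

This pair: a change of 0.8 kcal/mol in the difference, outside the 0.6 kcal/mol that covers eight pairs in ten; the dimethoxymethyl member stays the lower member, at B3LYP-D3(BJ)/def2-SVP and at B3LYP-D3(BJ)/def2-TZVP.

How often such an estimate holds was counted on some computed cases of the class; for further cases it may hold less often.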